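Question: for the step `c1cccc(CN2CCN(Cc3c(cc(/C=C4\O[c:6]5[cH:1][c:3](OC)c(OC)cc5C4=O)cc3)O)CC2)c1.F[C:2](F)F>>O(C)C1[C:3](OC)[C@H:1]([C:6]2O/C(C(=O)C=2C=1)=C\c1ccc(CN2CCN(Cc3ccccc3)CC2)c(c1)O)[C:2](F)(F)F`, how high is the barrier, and how long is the forming bond C1-C2 at the saddle point?

The forecaster could see the structures and the bonds that change, and it could see no computed number. As drawn, the step is an addition of a small carbon radical to a ring carbon of a six-membered aromatic ring. In the substrate, C1 carries a hydrogen and stands between C3 and C6. C3 bears a methoxy group, and C6 bears the ring oxygen. In the product, C1 carries that hydrogen and the trifluoromethyl group, and C1-C2 is a new bond. The drawn product places the radical centre on C3.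

The forecaster pictured the trifluoromethyl radical as strongly electron-poor. It reasoned that the two methoxy groups and the ring oxygen would make the ring electron-rich. The forecaster expected polar charge transfer from the ring to the radical to suit the site at C1. It expected only a small electronic barrier above the separated partners. The forecaster reasoned that the free energy barrier would be dominated by the entropy lost when two separate species become one. It expected some new low-frequency motion to offset part of that penalty. The forecaster also expected a strongly downhill step with little enthalpic barrier. It concluded that the transition state should be early, with the forming C1-C2 bond long.

Numbers mean gas-phase free energy (1 atm, 298 K, Grimme's treatment of low modes), measured from the separated molecules. The energies and geometries are those of OrbMol v2, which is a neural network potential.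

The energy of the whole step comes first, with a -7.4 kcal/mol reaction energy, between the isolated, relaxed molecules of both sides. For the climb to the transition state, the calculation shows a 15.7 kcal/mol barrier. The blind forecast of 10.8 kcal/mol for the barrier was 4.9 kcal/mol too low. The path started from one starting conformer.

Now the geometry. The two ring bonds at C1 are C3-C1 and C1-C6. The substrate side shows a C3-C1 length of 1.39 Å at the path's reactant end and a C1-C6 distance of 1.39 Å at the reactant end of the path. Then come a C3-C1 distance of 1.41 Å in the transition state and a C1-C6 distance of 1.41 Å in the transition structure. Then come a C3-C1 distance of 1.51 Å at the product end and a C1-C6 distance of 1.48 Å at the product end of the path. The new bond in the optimised product shows C1-C2 of length 1.54 Å at the path's product end. The saddle point itself has C1-C2 measuring 2.19 Å at the transition state. The forecast of 2.32 Å for C1-C2 lay 0.13 Å too long. The potential mimics ωB97M-V with def2-TZVPD. To match DFT on steps of this kind, the energy of the separated reactants was raised by four tenths of a kcal/mol.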